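`O=[C:5]1[CH2:9][C@:1](c2cccc(F)c2)(C(F)(F)F)[O:4]1`

The molecule is a lactone with a four-membered ring. C1 carries a fluorinated aryl ring and a trifluoromethyl group, and it is bonded to the ring oxygen O4 and to the methylene carbon C9. C9 is joined to the carbonyl carbon C5, and C5 is joined back to O4. The reaction as drawn is `O=[C:5]1[CH2:9][C@:1](c2cccc(F)c2)(C(F)(F)F)[O:4]1>>O=[C:5]=[CH2:9].Fc1cccc([C:1](C(F)(F)F)=[O:4])c1`. The step drawn here, read from left to right, is a [2+2] cycloreversion of a beta-lactone to a ketene and a carbonyl compound. C9-C1 and O4-C5 break, while C9-C5 and C1-O4 each rise to a double bond.

The forecaster reasoned that C9-C1 would stretch first and that O4-C5 would stay intact until late. Radical or zwitterionic character should then build up at C1, and the aryl ring should stabilize it by conjugation. The trifluoromethyl group was thought to destabilize positive character at C1 and to raise the barrier somewhat. Opening the four-membered ring should help to lower the barrier, but the high-energy ketene should limit the driving force. For the reaction energy, the forecaster reasoned that the strong new carbonyl and the opened ring would be set against two lost sigma bonds and a comparatively weak ketene. The step should therefore be endothermic in electronic energy.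

For the height of the climb, energies are given in electronic energy at ωB97M-V/def2-TZVP//B3LYP-D3(BJ)/def2-SVP in the gas phase, unless something else is named, and a barrier is counted from the reactant at its lowest located minimum. The calculation places the saddle point at a 58.2 kcal/mol barrier in electronic energy above the reactant at its lowest located minimum at ωB97M-V/def2-TZVP//B3LYP-D3(BJ)/def2-SVP in the gas phase. The blind forecast of 46.0 kcal/mol for the barrier in electronic energy above the reactant at its lowest located minimum at ωB97M-V/def2-TZVP//B3LYP-D3(BJ)/def2-SVP in the gas phase lies 12.2 kcal/mol under the calculated value.

Zero-point energy is the first correction, and with it the step has a 55.4 kcal/mol barrier in electronic energy with zero-point energy above the reactant at its lowest located minimum at ωB97M-V/def2-TZVP//B3LYP-D3(BJ)/def2-SVP in the gas phase. Enthalpy is the next kind of energy, and the step shows a 55.8 kcal/mol barrier in enthalpy above the reactant at its lowest located minimum at ωB97M-V/def2-TZVP//B3LYP-D3(BJ)/def2-SVP in the gas phase. The free energy of activation is the free-energy difference between the saddle point and the reactant, the quantity that enters the rate of a step. The calculation arrives at a 55.0 kcal/mol barrier in free energy (harmonic, 1 atm) above the reactant at its lowest located minimum at ωB97M-V/def2-TZVP//B3LYP-D3(BJ)/def2-SVP in the gas phase. The treatment of low modes comes next, with a 54.9 kcal/mol barrier in free energy (low modes after Grimme, 1 atm) above the reactant at its lowest located minimum at ωB97M-V/def2-TZVP//B3LYP-D3(BJ)/def2-SVP in the gas phase. A change of standard state brings a 55.0 kcal/mol barrier in free energy (harmonic, 1 M) above the reactant at its lowest located minimum at ωB97M-V/def2-TZVP//B3LYP-D3(BJ)/def2-SVP in the gas phase and a 54.9 kcal/mol barrier in free energy (low modes after Grimme, 1 M) above the reactant at its lowest located minimum at ωB97M-V/def2-TZVP//B3LYP-D3(BJ)/def2-SVP in the gas phase.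

The count has a second starting point, and there the step stands at a 58.2 kcal/mol barrier in electronic energy above the minimum at the reactant end of the path at ωB97M-V/def2-TZVP//B3LYP-D3(BJ)/def2-SVP in the gas phase.

The last question is where the step leads. The step ends with a 28.5 kcal/mol reaction energy in electronic energy between the minima at the two ends of the path at ωB97M-V/def2-TZVP//B3LYP-D3(BJ)/def2-SVP in the gas phase. The path also has a 25.3 kcal/mol reaction energy in electronic energy between the minima at the two ends of the path at B3LYP-D3(BJ)/def2-SVP in the gas phase. The step carries a 32.3 kcal/mol reaction energy in electronic energy between the separate, relaxed molecules of the two sides at ωB97M-V/def2-TZVP//B3LYP-D3(BJ)/def2-SVP in the gas phase. The blind forecast of 15.0 kcal/mol for the reaction energy in electronic energy between the separate, relaxed molecules of the two sides at ωB97M-V/def2-TZVP//B3LYP-D3(BJ)/def2-SVP in the gas phase lies 17.3 kcal/mol under the calculated value.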